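`FC(F)(c1cc(cc(c1)C(F)(F)F)CN1C(=O)COc2nc[cH:10][c:1]([c:2]2[CH2:7]1)-[c:9]1[cH:8]ccc[c:4]1[F:5])F`

On both sides of the step the bonding stays the same: a pyridine ring fused to a lactam ring that holds an ether oxygen, a fluorophenyl ring on C1, and a benzyl group on the lactam nitrogen, carrying two trifluoromethyl groups. No bond forms or breaks, and start and end are drawn alike: `FC(F)(c1cc(cc(c1)C(F)(F)F)CN1C(=O)COc2nc[cH:10][c:1]([c:2]2[CH2:7]1)-[c:9]1[cH:8]ccc[c:4]1[F:5])F` The moving part is C9-C1, the bond joining the fluorophenyl ring to the pyridine ring. The motion is a biaryl-type turn through the plane. Next to the axis, C8 bears a hydrogen, C4 bears a fluorine, C10 bears a hydrogen and C2 belongs to a fused ring. In the flat form C4 lines up with C10, and C8 with C2. The neural network potential OrbMol v2 supplied the energies and coordinates.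

The forecaster started on the pyridine side, where the fused lactam held the methylene at C2 near the pyridine plane, and it acted much like an ortho methyl group. This crossing looked like the gentler of the pair, with fluorine kept away from that methylene. H8 against the methylene hydrogens was taken as the main cost, the same contact as in an ortho-methyl biaryl, with the gain from conjugation already counted. Fluorine against H10 was thought to add only a little, given that fluorine is small and the contact slightly attractive. Some splay at C2 was considered and set aside, the ring resisting any bending away, and the distant benzyl group was left out. At the start, the ortho substituents pointed to a twist somewhat beyond that of a plain ortho-methyl biaryl.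

Now for the calculation, taken in my notes as geometry first and energy second. The potential approximates ωB97M-V with def2-TZVPD. The first thing to check is how the two rings sit against each other along the path. The angle between the two ring planes moves from about 65° through 9° at the transition state to about 80°. For the twist at the start the guess was 60°, about 5° too narrow. The torsion angle C4-C9-C1-C2 is 170° in the transition structure. Next come the contacts, one on each edge of the passing ring. Where C4 passes C10, F5···H10 closes to 1.95 Å at the saddle point. Where C8 passes C2, the nearest approach is H8···H7 at 1.80 Å. The last geometry entries concern the bond that turns and the angle beside it at the pyridine carbon. At the saddle point C9-C1 stands at 1.51 Å; it is 1.49 Å before the turn and 1.49 Å after the turn. The angle C9-C1-C10 moves from 119° before the turn to 119° at the saddle point and to 120° after the turn.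

Energy is the next heading in the notes. Values are gas-phase electronic energy, measured from the first minimum, unless said otherwise. The calculation yields a climb of 17.2 kcal/mol in electronic energy to the saddle point and a barrier of 18.6 kcal/mol in free energy at 298 K, low modes after Grimme. A single starting conformer underlies the barrier. The guess for the barrier in electronic energy, 9.5 kcal/mol, came out 7.7 kcal/mol too low. Counted from the start, the final form is 1.0 kcal/mol higher in electronic energy, and in free energy at 298 K the end lies at 0.1 kcal/mol against the start. The same table lists 16.2 kcal/mol in electronic energy for the reverse step. One limit belongs at the bottom of the page, next to the drawing of the two ring edges. Only this passage was computed, not the one that brings C4 past C2.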